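Let us put the step on the board and read off what stands on the reacting carbons: `Br/[CH:4]=[CH:2]/[CH:5]=[CH2:7].CO/[CH:6]=[CH:8]/C#N>>CO[C@H:6]1[C@H:4](Br)[CH:2]=[CH:5][CH2:7][C@@H:8]1C#N`. Bromine sits on C4, at one end of the four-carbon chain, and the other end, C7, is a plain methylene end. Between them stand C2 and C5, each carrying one hydrogen and no other group. In the second molecule a methoxy group sits on C6 and a cyano group on C8.

As drawn, from left to right, this step is a Diels-Alder reaction.

Two bonds form, C7-C8 and C4-C6, and a six-membered ring closes. In that ring the bromine carbon C4 is bonded to the methoxy carbon C6, and the cyano carbon C8 is bonded to C7. C5-C2 rises to a double bond, while C2-C4, C7-C5 and C8-C6 each drop to a single bond. The saddle point on this path is endo, with the cyano group as the reference group, and its reacting atoms form a ring of six.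

Now, which number do we write beside this saddle point? From which zero do we count it, and how far does it move when we change the level or the medium?

We fix the convention here: unless something else is named, an energy here is an electronic energy at ωB97M-V/def2-TZVP on geometries from B3LYP-D3(BJ)/def2-SVP in the gas phase and a barrier is counted from the separated molecules. For our step the calculation arrives at a barrier that comes to 24.4 kcal/mol above the separated molecules, in electronic energy at ωB97M-V/def2-TZVP//B3LYP-D3(BJ)/def2-SVP in the gas phase.

The two partners also form a complex at the reactant end of the path, and that minimum is a starting point of its own. From there we read a barrier that comes to 25.9 kcal/mol above the complex of the two partners, in electronic energy at ωB97M-V/def2-TZVP//B3LYP-D3(BJ)/def2-SVP in the gas phase. At the level of the geometries the two zeros stand apart as well: counted from the complex of the two partners the barrier in electronic energy at B3LYP-D3(BJ)/def2-SVP in the gas phase is 2.4 kcal/mol higher than counted from the separated molecules. The depth of the complex is no sharp number here: in a double-zeta basis close partners borrow each other's basis functions, and that lowers both the complex and the transition state by a few kcal/mol against the separated molecules.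

Next we keep the structures in place and turn to the level of theory. With the saddle point and the minima on both sides kept as optimised at B3LYP-D3(BJ)/def2-SVP, the barrier in electronic energy above the separated molecules in the gas phase comes to 18.2 kcal/mol at B3LYP-D3(BJ)/def2-SVP, 21.8 kcal/mol at B3LYP-D3(BJ)/def2-TZVP, 19.4 kcal/mol at PBE0-D3(BJ)/def2-TZVP and 24.4 kcal/mol at ωB97M-V/def2-TZVP. We now take the level of the geometries as our reference. On that reference, from B3LYP-D3(BJ)/def2-SVP to B3LYP-D3(BJ)/def2-TZVP//B3LYP-D3(BJ)/def2-SVP the barrier, counted from the separated molecules, rises by 3.6 kcal/mol; both barriers are in electronic energy in the gas phase. Changing the functional as well, from B3LYP-D3(BJ)/def2-SVP to PBE0-D3(BJ)/def2-TZVP//B3LYP-D3(BJ)/def2-SVP the barrier, counted from the separated molecules, rises by 1.2 kcal/mol; both barriers are in electronic energy in the gas phase.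

The medium comes last, with two solvents and two continuum models for each. The barrier, counted from the separated molecules, rises by 2.0 kcal/mol on the way from the gas phase into a conductor-like polarizable continuum model of acetonitrile, at B3LYP-D3(BJ)/def2-SVP, in electronic energy, and the barrier, counted from the separated molecules, rises by 1.9 kcal/mol on the way from the gas phase into the SMD (solvation model based on density) continuum model of acetonitrile, at B3LYP-D3(BJ)/def2-SVP, in electronic energy. In the second solvent, the barrier, counted from the separated molecules, rises by 1.1 kcal/mol on the way from the gas phase into a conductor-like polarizable continuum model of toluene, at B3LYP-D3(BJ)/def2-SVP, in electronic energy, and the barrier, counted from the separated molecules, rises by 1.4 kcal/mol on the way from the gas phase into the SMD (solvation model based on density) continuum model of toluene, at B3LYP-D3(BJ)/def2-SVP, in electronic energy.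

Where does the step lead once the ring has closed? The path has a -38.2 kcal/mol reaction energy between the minima at the two ends of the path, in electronic energy at ωB97M-V/def2-TZVP//B3LYP-D3(BJ)/def2-SVP in the gas phase. The same path has a -34.9 kcal/mol reaction energy between the minima at the two ends of the path, in electronic energy at B3LYP-D3(BJ)/def2-SVP in the gas phase.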